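`Clc1ccc([N+:6]([CH-:5][CH:2]=[CH2:9])=[CH2:4])cc1`

A: C4-C9 has to be made in `Clc1ccc([N+:6]([CH-:5][CH:2]=[CH2:9])=[CH2:4])cc1>>Clc1ccc([N:6]2[CH:5]=[CH:2][CH2:9][CH2:4]2)cc1`. As drawn, from left to right, this step is a 1,5-electrocyclisation of a C-vinyl azomethine ylide. As drawn, no bond has to be broken.

B: Take the reactant `Clc1ccc([N+:6]([CH-:5][CH:2]=[CH2:9])=[CH2:4])cc1` atom by atom.

A: N6 bears the aryl ring with its chlorine in the para position, and N6 holds the formal positive charge. N6 is double-bonded to the methylene carbon C4 and single-bonded to C5, which holds the formal negative charge. C5 is joined to C2, and C2 is double-bonded to the terminal carbon C9.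

B: So C4 and C9 are the two ends of a chain of five atoms.

A: Yes, and the new bond closes that chain. The product `Clc1ccc([N:6]2[CH:5]=[CH:2][CH2:9][CH2:4]2)cc1` has a five-membered ring. Its ring atoms are N6, C5, C2, C9 and C4, and it carries no formal charges.

B: Name the bonds that lie between those two ends.

A: In the drawing, N6-C4 drops to a single bond, C2-C9 drops to a single bond, and C5-C2 rises to a double bond. The aryl ring stays on N6 on both sides of the arrow.

B: Then the numbers need their terms.

A: The level is B3LYP-D3(BJ)/def2-SVP in the gas phase and the energies are given in electronic energy, unless something else is named; a barrier is counted from the minimum at the reactant end of the path. The bond orders are of Wiberg's kind, in the IAO basis. Along the path the bonds change in one stage.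

B: Now the path, from the reactant end. Look at C4 and C9.

A: 26% into the stretch of the path in which the bonds change, the electronic energy at B3LYP-D3(BJ)/def2-SVP in the gas phase stands at 8.3 kcal/mol above the minimum at the reactant end of the path; C4-C9 is 2.58 Å long (bond order 0.36).

B: Where does the transition state lie?

A: The transition state lies at 34% of the stretch of the path in which the bonds change.

B: How high does it stand?

A: The calculation finds a barrier in electronic energy above the minimum at the reactant end of the path at B3LYP-D3(BJ)/def2-SVP in the gas phase that comes to 8.7 kcal/mol. Alongside it stands a barrier in electronic energy above the minimum at the reactant end of the path at ωB97M-V/def2-TZVP//B3LYP-D3(BJ)/def2-SVP in the gas phase that comes to 8.1 kcal/mol.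

B: Is that transition state early or late?

A: Judged by how far the bond change has come at the transition state, 31% (under 40% early, over 60% late), the transition state is early; the per cent of the stretch says where it lies on the way, which is another measure.

B: At what point of the stretch is C4-C9 half changed?

A: C4-C9 is half changed at 48% of the stretch of the path in which the bonds change.

B: Take C4-C9 once more, on the far side of that point.

A: 72% into the stretch of the path in which the bonds change, the electronic energy at B3LYP-D3(BJ)/def2-SVP in the gas phase stands at 6.2 kcal/mol below the minimum at the reactant end of the path; C4-C9 is 2.06 Å long (bond order 0.83). The point at 72% of that stretch is not the path's end: its energy stands 36.9 kcal/mol above the minimum at the product end of the path. The step has a -43.1 kcal/mol reaction energy in electronic energy between the minima at the two ends of the path at B3LYP-D3(BJ)/def2-SVP in the gas phase.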